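How does the barrier of `N[O:1][C:6](=O)[O:5][C:4](N)=O>>O=[C:6]=[O:5].N[O:1][C:4](N)=O` depend on the kind of calculation, and what should I allow for on a next step like it?

Start with the bonds that have to be made and broken: C4-O1 forms, C4-O5 and C6-O1 break, and C6-O5 rises to a double bond. What is called its class here: steps of two public data sets, computed anew, whose bonds form, break and change in order between the same elements and in the same pattern as this one's.

Now let us go through the reactant, `N[O:1][C:6](=O)[O:5][C:4](N)=O`, atom by atom. It is one open chain with an amino group at each end, and as drawn it holds no ring. One amino nitrogen is bonded to O1, and that nitrogen-oxygen bond stands outside the list of bonds that change. O1 has two neighbours, this nitrogen and C6. C6 is a carbonyl carbon: it carries a doubly bonded oxygen that has no label, and its two single bonds go to O1 and O5. O5 is the bridging oxygen, singly bonded to C6 and to C4. C4 is a second carbonyl carbon, with its own unlabelled doubly bonded oxygen and with the other amino group bonded directly through nitrogen. Neither C4 nor C6 carries a hydrogen; the four hydrogens of the molecule all belong to the two amino groups.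

At the saddle point the reacting atoms form a ring of four atoms, and that ring runs through C4, O5, C6 and O1.

Two molecules result from this step. C6 and O5 end up in carbon dioxide, `O=[C:6]=[O:5]`, where C6 bears two doubly bonded oxygens, O5 and the one that had no label. The other product, `N[O:1][C:4](N)=O`, holds the new C4-O1 bond: C4 now bears O1 beside its amino group and its doubly bonded oxygen.

Geometries from B3LYP-D3(BJ)/def2-SVP; on them electronic energies in the gas phase, barriers from the minimum at the reactant end of the path. From M06-2X/def2-TZVP to ωB97M-V/def2-TZVP this step's barrier goes from 42.2 kcal/mol to 39.4 kcal/mol: by -2.8 kcal/mol. The 112 steps of its class computed alike show -3.6 kcal/mol in the median for that change, eight of ten between -5.0 kcal/mol and -2.8 kcal/mol: this step lies at the upper edge of that span. What to allow for on a next step of this class computed alike: 1.4 kcal/mol around the barrier at M06-2X/def2-TZVP with the class's median added, as in eight of ten or more of these steps. For this step too the sum came within the allowance: 38.6 kcal/mol, 0.8 kcal/mol from its barrier at ωB97M-V/def2-TZVP; without the median added the miss is 2.8 kcal/mol; this step is one of the 112 steps counted.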